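A: Start from the drawings. The hydrogen member is `C[C:8](C)=[C:9](N)[CH:2]=[O:4]`, the methyl member is `C[C:2](=[O:4])[C:9](N)=[C:8](C)C`. In each, O4 is double-bonded to C2, C2 is joined to C9, and C9 is double-bonded to C8. C9 carries the amino group, C8 carries two methyl groups.

B: And the products?

A: `C[C:8]1(C)[O:4][CH:2]=[C:9]1N` and `C[C:2]1=[C:9](N)[C:8](C)(C)[O:4]1`. C8-O4 forms, and that closes a ring of four atoms. C9-C8 drops to a single bond, C9-C2 rises to a double bond, C2-O4 drops to a single bond.

B: Where does the changed group sit?

A: On C2. That atom is part of the reacting ring, yet it is no end of the new bond. It is bonded to O4, which is one end.

B: What would one expect from that alone?

A: The forecaster reasoned that the group on C2 would not be swung against the methyl groups on C8 during closure. It reasoned that the question should therefore be electronic. The forecaster argued that a methyl group would support a carbonyl carbon better than a hydrogen does. It thought that this support would be spent as the carbon-oxygen double bond is given up. The forecaster held that a methyl group on the new alkene carbon would help somewhat, but that it would help less than on the carbonyl. The methyl member was therefore expected to start from a deeper well and to have the longer climb, with the hydrogen member below it by a small gap.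

B: Then the convention for the energies.

A: Gladly: unless something else is named, an energy here is an electronic energy at ωB97M-V/def2-TZVP on geometries from B3LYP-D3(BJ)/def2-SVP in the gas phase, and a barrier is counted from the minimum at the reactant end of the path.

B: Which member has the easier climb?

A: On that question, the blind forecast that the hydrogen member would have the lower barrier does not hold: the barrier in electronic energy above the minimum at the reactant end of the path at ωB97M-V/def2-TZVP//B3LYP-D3(BJ)/def2-SVP in the gas phase for the methyl member, 48.1 kcal/mol, is lower than that for the hydrogen member, 49.7 kcal/mol.

B: Said as a difference?

A: The calculation gives it directly: the barrier in electronic energy above the minimum at the reactant end of the path at ωB97M-V/def2-TZVP//B3LYP-D3(BJ)/def2-SVP in the gas phase of the methyl member lies 1.6 kcal/mol below that of the hydrogen member.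

B: And the size that was guessed?

A: On the size, the blind forecast of 1.5 kcal/mol for the gap by which the hydrogen member would lie below the other, both barriers taken in electronic energy above the minimum at the reactant end of the path at ωB97M-V/def2-TZVP//B3LYP-D3(BJ)/def2-SVP in the gas phase, came out 3.1 kcal/mol too large.

B: Now the two transition states. What do bond order and charge mean here?

A: For both members, bond orders are Wiberg bond orders in the IAO basis and charges are IAO charges, at B3LYP-D3(BJ)/def2-SVP.

B: C8-O4 is the bond to ask about. How do the members compare there?

A: By the calculation, the two members are about the same in the share of its change in bond order that C8-O4 has made, the charge on C8 and the charge on O4, all at the transition state.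

B: Where along the path do the saddle points lie?

A: By the calculation, the transition state is central in both members.

B: And where does the step end?

A: The calculation finds that the reaction energy in electronic energy between the minima at the two ends of the path at ωB97M-V/def2-TZVP//B3LYP-D3(BJ)/def2-SVP in the gas phase for the hydrogen member, 21.3 kcal/mol, and that for the methyl member, 20.5 kcal/mol, are about the same.

B: What do the barriers look like at the level of the geometries?

A: There the calculation gives a 51.6 kcal/mol barrier in electronic energy above the minimum at the reactant end of the path at B3LYP-D3(BJ)/def2-SVP in the gas phase for the hydrogen member.

B: And the other?

A: It gives a 49.2 kcal/mol barrier in electronic energy above the minimum at the reactant end of the path at B3LYP-D3(BJ)/def2-SVP in the gas phase for the methyl member.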